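The forecaster reasoned about charge on seeing this step: `c1(cccc(c1)-c1n2[n:6]cccc2cc1C(=O)N(CC)CCO)C.C[CH2:3][Br:1]>>[CH2:3](C)[n+:6]1cccc2n1c(c(c2)C(=O)N(CC)CCO)-c1cccc(C)c1.[Br-:1]`. The drawing shows a displacement of halide from an alkyl halide by the ring nitrogen of a pyridine-type heteroarene. Two bonds change: N6-C3 forms and C3-Br1 breaks. The forecaster argued that two neutral partners would part as a cation and an anion. Only the molecule itself should then stabilize those charges, and that should weigh on the barrier.

What else should bear on the height of the climb? The forecaster judged N6 a fairly good nucleophile, because it expected the neighbouring bridgehead nitrogen to donate density. It reasoned that the large ring cation would spread the positive charge, and that this would ease the barrier. Against this, the forecaster expected the aryl ring close to N6 to hinder the approach of the ethyl group. The extra methyl of that group should make substitution at C3 harder than at a methyl carbon. The amide carbonyl should withdraw some density from the ring. The forecaster weighed these effects and named one figure for the barrier.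

How should the bonds look at the saddle point? The forecaster expected the separation of charge to force a late transition state. C3-Br1 should be clearly stretched there, and N6-C3 should be clearly advanced. The forecaster thought the new bond might be slightly longer than in an open approach. It named a length for each bond.

OrbMol v2 (a neural network potential) gave the structures and energies. Values are gas-phase free energy (298 K and 1 atm, low modes treated after Grimme), counted from the complex of the two partners, except where stated.

How high does the barrier lie? The calculation gives a barrier of 43.3 kcal/mol. The blind guess of 28.0 kcal/mol for the barrier was 15.3 kcal/mol too low. The path began from one starting conformer.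

GFN2-xTB supplied the Wiberg bond orders and the charges. How far have the two bonds changed at the saddle point? The optimised structure carries an N6-C3 bond order of 0.43 at the saddle beside a C3-Br1 bond order of 0.41. Around C3 the reacting atoms stand at an angle N6-C3-Br1 of 164° in the transition state.

Now the bond to bromine. The computed structures show C3-Br1 at 1.96 Å at the path's start and a C3-Br1 distance of 2.67 Å at the transition state. The guess of 2.55 Å for C3-Br1 ended up 0.12 Å too short.

Then the bond to nitrogen. Here the computation finds N6-C3 at 1.50 Å at the end of the path and an N6-C3 distance of 1.92 Å at the saddle. The guess of 2.05 Å for N6-C3 lay 0.13 Å too long. The potential was fitted to ωB97M-V in def2-TZVPD.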